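On seeing `[O-:6][C@](c1c(NC(=O)N)cc(s1)-c1ccc(cc1)Oc1ccccc1)(OC)[NH+:2]1CCCC1.c1c[c:4]([nH:7]cc1)=[O:1]>>c1cc(ccc1-c1cc(c([C@@]([OH:6])(OC)[N:2]2CCCC2)s1)NC(N)=O)Oc1ccccc1.c1cc[c:4]([n:7]c1)[OH:1]`, the forecaster thought of a shuttle with two hands. The drawing shows a proton relay through 2-pyridone which converts a zwitterionic tetrahedral adduct into the neutral form.

Notes for myself, structures before anything else. In the substrate one carbon bears a methoxy group, the thiophene ring, O6 with a negative charge, and N2 of the five-membered pyrrolidine ring. N2 carries a positive charge and H2. The pyridone has H7 on its ring nitrogen N7, and O1 is double-bonded to C4, the neighbour of N7 in the ring. Two bonds must form, O6-H7 and H2-O1, and two must break, N2-H2 and N7-H7. In the products N2 is neutral, O6 carries the former H7, and the pyridone has become the hydroxypyridine with the former H2 on O1.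

In the gas phase, separated charges on neighbouring groups around one carbon should be very unfavourable. The forecaster reasoned that the alkoxide was a powerful base and the protonated amine a strong acid. Neutralising that pair should release a great deal of energy, even after the cost of turning the pyridone into its hydroxy tautomer. The forecaster inferred that the barrier should come mainly from compressing the ring of heavy atoms and moving two protons in a coordinated way. The forecaster concluded with one figure for that barrier.

On the geometry, the forecaster reasoned that O6 was the strongest driving partner and that the hydrogen on N7 was fairly acidic. H7 should therefore have moved further than H2 in the transition structure, with N7-H7 clearly stretched. The forecaster argued that O1 would become strongly basic only as H7 left, so N2-H2 should be only moderately lengthened.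

Now the calculation. A neural network potential named OrbMol v2 provided energies and geometries. Gas-phase electronic energy is meant, counted from the minimum on the reactant side; at the start of the path the molecules lie together as one complex. The step as a whole comes to a -1.0 kcal/mol reaction energy, from one end of the path to the other, where the products lie together as one complex. At this level, and from complex to complex, the step releases less energy than the forecaster expected. The relay has a barrier of 4.2 kcal/mol. The blind guess of 3.0 kcal/mol for the barrier was 1.2 kcal/mol too low. Only one starting conformer and arrangement of the partners was followed.

For the proton H7, the optimised structures have N7-H7 at 1.05 Å at the reactant end of the path and N7-H7 measuring 1.34 Å in the transition structure. The forecast of 1.30 Å for N7-H7 ended up 0.04 Å too short. Its new partner O6 comes with O6-H7 of length 1.16 Å at the saddle and O6-H7 measuring 0.99 Å at the product end of the path. Bond orders are of Wiberg's kind, from GFN2-xTB. H7 carries an N7-H7 bond order of 0.37 at the saddle point and an O6-H7 bond order of 0.49.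

For the proton H2, the bond to O1 shows H2-O1 of length 1.53 Å at the transition state and H2-O1 measuring 1.00 Å at the path's product end. H2 carries an H2-O1 bond order of 0.17 in the transition state and an N2-H2 bond order of 0.72. In the pyridone, C4 and O1 share an O1-C4 bond order of 1.40. One bond remains, the one from N2 to H2. Here the structures have an N2-H2 length of 1.04 Å at the reactant end of the path and N2-H2 measuring 1.09 Å at the transition state. The guess of 1.12 Å for N2-H2 turned out 0.03 Å too long. The potential was built to copy ωB97M-V with def2-TZVPD. To match DFT on steps of this kind, the energy of the saddle point was lowered by three tenths of a kcal/mol. The electronic energies include no zero-point energy, while a hydrogen moves in this step. Not drawn is a hydrogen bond at all three points, from a hydrogen on nitrogen of the substrate to O6.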